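How far apart do two kinds of calculation put the barrier of this step, and what do I allow for on the next step of its kind?

Start from the drawing: `[H]/N=[C:7]1/CCC[CH2:4][O:3]1>>[H]/N=[CH:7]/CCC[CH:4]=[O:3]`. On the left stands one ring of six atoms: C7, O3, C4 and three methylene carbons linking C4 back to C7. C7 carries a doubly bonded nitrogen with one hydrogen on it, and it is joined to the ring oxygen O3 and to a methylene carbon of the ring. O3 links C7 to C4, and C4 is a methylene carbon holding H4 and a second hydrogen.

The steps classed with this one are steps that start from one molecule, taken from two public data sets and computed anew; they share one pattern of bonds with it: a carbon-hydrogen bond forms, a carbon-hydrogen bond breaks, a carbon-oxygen bond breaks and a carbon-oxygen single bond becomes a double bond. Membership goes by the changing bonds and by which of them share an atom, not by what else the molecule bears; the largest member has 9 non-hydrogen atoms.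

Now the step itself. C4-H4 breaks and C7-H4 forms, which hands H4 from C4 to C7. C7-O3 breaks and the ring opens. C4-O3 rises to a double bond. At the saddle point the reacting atoms form a ring of four atoms: C7, O3, C4 and H4. The product is an open chain with a new aldehyde group at one end, where C4 bears one hydrogen and a double bond to O3. At the other end C7 now bears the former H4 where O3 stood, beside its doubly bonded nitrogen.

Barriers from the minimum at the reactant end of the path, in electronic energy, in the gas phase, on geometries optimised at B3LYP-D3(BJ)/def2-SVP. The barrier of this step: 86.6 kcal/mol at M06-2X/def2-TZVP; 84.7 kcal/mol at ωB97M-V/def2-TZVP; the move, -1.9 kcal/mol. Over 64 steps of the class, computed alike, that change has a median of -2.3 kcal/mol; its middle eight tenths run from -2.9 kcal/mol to -1.5 kcal/mol: this step lies inside that span. The barrier at ωB97M-V/def2-TZVP of a next step computed alike is estimated by its barrier at M06-2X/def2-TZVP with the class's median added, give or take 0.8 kcal/mol: it held in eight of ten or more of these steps. With nothing added this step's barriers at M06-2X/def2-TZVP and at ωB97M-V/def2-TZVP lie 1.9 kcal/mol apart; adding the median gives 84.3 kcal/mol and leaves 0.4 kcal/mol: within the allowance. This step is itself among the 64 steps counted.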